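`c1ccc(O[C:2]([CH:1]=[C:4]=[O:7])=[O:6])cc1.CO[C:5]#[CH:3]`

A phenoxy group sits on C2 and a methoxy group on C5 in the reaction as drawn, `c1ccc(O[C:2]([CH:1]=[C:4]=[O:7])=[O:6])cc1.CO[C:5]#[CH:3]>>CO[c:5]1[o:6][c:2](Oc2ccccc2)[cH:1][c:4](=[O:7])[cH:3]1`. The step drawn here, read from left to right, is a [4+2] cycloaddition of an alpha-oxoketene with an alkyne to a 4H-pyran-4-one.

In `c1ccc(O[C:2]([CH:1]=[C:4]=[O:7])=[O:6])cc1` the chain runs from the phenoxy oxygen to C2, which carries the carbonyl oxygen O6, then to C1, which carries one hydrogen, and on to C4, the central carbon of the ketene unit, doubly bonded to both C1 and O7. C1 thus links the ester carbonyl group to the ketene unit. The other reactant, `CO[C:5]#[CH:3]`, is a terminal alkyne: C3 carries one hydrogen, C5 carries the methoxy oxygen, and a triple bond joins the two carbons. No bond of the phenyl ring or of the methyl group changes.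

Two bonds form between the two molecules. O6-C5 joins the carbonyl oxygen of the ester to the alkyne carbon that bears the methoxy group, and C4-C3 joins the ketene carbon to the alkyne carbon that bears hydrogen. Within the ketene reactant, O6-C2 drops to a single bond, C1-C4 drops to a single bond, and C2-C1 rises to a double bond. Within the alkyne, C5-C3 drops from a triple to a double bond.

The product `CO[c:5]1[cH:3][c:4](=[O:7])[cH:1][c:2](Oc2ccccc2)[o:6]1` carries a new six-membered ring of five carbon atoms and one oxygen atom. O6 is the ring oxygen, bonded to C2 and C5; C2 bears the phenoxy group, C5 the methoxy group, C4 the carbonyl oxygen O7, and C1 and C3 one hydrogen each.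

Both barriers count from the separated molecules, at B3LYP-D3(BJ)/def2-SVP in the gas phase, with geometries and harmonic frequencies of that level; in this class two molecules meet at the saddle point. The energy that vibrations keep at absolute zero, the zero-point energy, differs between starting point and saddle point: that difference is added. In electronic energy 2.9 kcal/mol, with zero-point energy 3.7 kcal/mol: this reaction's correction comes to +0.8 kcal/mol. Four in five of 239 counted reactions of the class show a correction from +0.7 kcal/mol to +1.3 kcal/mol, median +1.0 kcal/mol. For a further reaction of the class: its electronic barrier plus 1.0 kcal/mol, margin 0.3 kcal/mol: enough in at least four of five counted reactions. For this reaction the sum is 3.9 kcal/mol, the computed barrier 3.7 kcal/mol: a gap of 0.2 kcal/mol, inside the margin.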